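The question is which bonds change in the step `O=[CH:8][C@@H:2](O)[CH:5]=[CH2:4]>>O=[CH:8][CH2:4]/[CH:5]=[CH:2]/O`, how high its barrier is, and what its class says for a next step. As drawn, the reactant `[CH2:4]=[CH:5][C@H:2](O)[CH:8]=O` is an open chain of four carbons, an aldehyde with a hydroxyl group and a vinyl group on the carbon next to the carbonyl. C8 is the aldehyde carbon: it bears the doubly bonded oxygen, one hydrogen and its bond to C2. C2 is a stereocentre with four different substituents: the hydroxyl group, a hydrogen, the formyl group and the vinyl group. The vinyl group consists of C5, which bears one hydrogen, and C4, a methylene end with two hydrogens. Nothing further sits on that double bond. What is called its class here: steps of two public data sets, computed anew, whose bonds form, break and change in order between the same elements and in the same pattern as this one's.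

The step is a shift of the whole formyl group from C2 to C4, across the three-carbon unit of C2, C5 and C4. The C2-C8 bond breaks and the C8-C4 bond forms, so one carbon-carbon bond is lost and one is made, both at C8. C8 keeps its oxygen and its hydrogen. The C2-C5 bond rises to a double bond, and the C5-C4 bond drops to a single bond. Every hydrogen stays on its carbon, and the hydroxyl group stays on C2. At the saddle point C8, C2, C5 and C4 form a ring of four atoms. The product `O=[CH:8][CH2:4]/[CH:5]=[CH:2]/O` is an enol and an aldehyde at once: the hydroxyl group and the formyl group now stand at opposite ends of the chain, C4 is a methylene carbon between the formyl group and the new double bond, and the stereocentre is gone, with the double bond drawn trans.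

Electronic energies in the gas phase, barriers from the minimum at the reactant end of the path; both levels on geometries from B3LYP-D3(BJ)/def2-SVP. The barrier of this step: 58.6 kcal/mol at B3LYP/def2-SVP; 58.3 kcal/mol at B3LYP-D3(BJ)/def2-SVP; the move, -0.3 kcal/mol. Of its class 808 steps are computed alike: for them that move has a median of -0.4 kcal/mol, and eight of ten lie between -1.4 kcal/mol and +0.4 kcal/mol: this step lies inside that span. A small median move, -0.4 kcal/mol: what counts on a next step of this class computed alike is the allowance, 1.0 kcal/mol around the barrier at B3LYP/def2-SVP with the median added: it held in eight of ten or more of these steps. On this step itself 58.6 kcal/mol with the median added gives 58.2 kcal/mol, 0.1 kcal/mol from the 58.3 kcal/mol at B3LYP-D3(BJ)/def2-SVP: within that allowance; with nothing added the two barriers lie 0.3 kcal/mol apart; this step is one of the 808 steps counted.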